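Exam question: in `[H]/N=[CH:6]/[C:4](=C)C.N[NH2:8]>>C=[CH:4]C.[H]/N=[CH:6]/[NH:8]N`, the bonds C4-H8 and C6-N8 have to be made and the bonds N8-H8 and C4-C6 have to be broken; what barrier do two kinds of calculation give for this step, and what is to be allowed for on a next step of its kind? This step is classed by the bonds that change in it: a carbon-hydrogen bond forms, a carbon-nitrogen bond forms, a carbon-carbon bond breaks and a hydrogen-nitrogen bond breaks; the other members are steps that start from two molecules, taken from a public data set and computed anew, that share this pattern. In the steps of one class the same bonds change and the same ones share an atom; the members have at most 10 non-hydrogen atoms. One reactant, `[H]/N=[CH:6]/[C:4](=C)C`, is an imine whose nitrogen carries a hydrogen. Its carbon C6 carries a hydrogen and the imine nitrogen, and a single bond joins it to C4. C4 is an alkene carbon: it carries a methyl group and a double bond to a methylene end. The other reactant, `N[NH2:8]`, is hydrazine, two nitrogen atoms joined by a single bond. N8 is one of these nitrogens; it carries H8, another hydrogen and the amino nitrogen. At the saddle point the reacting atoms C4, C6, N8 and H8 form a ring of four atoms. The C4-H8 bond is new in propene, `C=[CH:4]C`, where C4 bears the former H8, the methyl group and the double bond to the methylene end. The C6-N8 bond is new in `[H]/N=[CH:6]/[NH:8]N`, where C6 bears the imine nitrogen, a hydrogen and N8. Counted from the separated molecules: electronic energies, gas phase, geometries from B3LYP-D3(BJ)/def2-SVP throughout. 69.2 kcal/mol at B3LYP/def2-SVP, 63.8 kcal/mol at B3LYP-D3(BJ)/def2-SVP: this step's barrier moves by -5.4 kcal/mol between the two. For that change the class's median is -6.2 kcal/mol over 90 steps computed alike; eight of ten lie between -7.7 kcal/mol and -4.5 kcal/mol; this step lies inside that span. The barrier at B3LYP-D3(BJ)/def2-SVP of a next step computed alike is estimated by its barrier at B3LYP/def2-SVP with the class's median added, give or take 1.7 kcal/mol: it held in eight of ten or more of these steps. This step's own barriers, 69.2 kcal/mol at B3LYP/def2-SVP and 63.8 kcal/mol at B3LYP-D3(BJ)/def2-SVP, differ by 5.4 kcal/mol; once the median is added the distance is 0.8 kcal/mol (the sum: 63.0 kcal/mol): within the allowance. This step is one of the 90 steps counted.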